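Start with the drawing: `CCC/[N:1]=[CH:2]/[CH:8]=[CH:5]\[O:4][SiH:6](C)C>>CCC[N:1](/[CH:2]=[CH:8]\[CH:5]=[O:4])[SiH:6](C)C`. The step drawn here, read from left to right, is a 1,5-shift of a silyl group from oxygen to nitrogen.

N1 carries a propyl group and is double-bonded to C2, so this end of the reactant is an imine. C2 bears one hydrogen and is joined to C8. C8 and C5 share a carbon-carbon double bond, and each bears one hydrogen. C5 also carries O4, the oxygen of a silyl enol ether. O4 is bonded to Si6, and Si6 bears one hydrogen and two methyl groups. N1 has no silicon on it in the reactant. The reacting chain reads N1, C2, C8, C5, O4: five atoms, with the nitrogen at one end and the oxygen at the other. The double bond between C8 and C5 is drawn cis, with C2 and O4 on the same side. The double bond between N1 and C2 is drawn with the propyl group and C8 on opposite sides. The molecule as drawn has no ring.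

Six bonds change. The N1-Si6 bond forms and the O4-Si6 bond breaks. The other four lie along the chain and change order: C2-C8 rises to a double bond, C5-O4 rises to a double bond, N1-C2 drops to a single bond, and C8-C5 drops to a single bond.

What is new in the product is an aldehyde at C5, which keeps its hydrogen, and a nitrogen with three single bonds, to the propyl group, to C2 and to Si6. The new double bond between C2 and C8 is drawn cis, with N1 and C5 on the same side. Si6 keeps its hydrogen and its two methyl groups.

Counted from the reactant at its lowest located minimum; in this class one molecule passes through the saddle point; all at B3LYP-D3(BJ)/def2-SVP, geometries and harmonic frequencies too, as an ideal gas at 298.15 K and 1 atm. The Gibbs free energy of activation is the electronic barrier plus the changes in zero-point energy and thermal enthalpy, plus the entropy term, which is minus the temperature times the change in entropy. In electronic energy 3.8 kcal/mol, in free energy 7.3 kcal/mol: this reaction's correction comes to +3.5 kcal/mol. The entropy term alone comes to +3.7 kcal/mol: a single molecule keeps its translation and nearly all its rotation on the way to the saddle point. 46 reactions of the class are counted: their median correction is +2.3 kcal/mol, and four of five run from +1.7 kcal/mol to +3.6 kcal/mol; here it lies inside that range. Among these reactions a correction of +2.3 kcal/mol brought the electronic barrier to the one in free energy, within a margin of 1.3 kcal/mol, in at least four cases in five. 3.8 kcal/mol plus 2.3 kcal/mol makes 6.1 kcal/mol; computed: 7.3 kcal/mol; the gap, 1.2 kcal/mol, lies inside the margin.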